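`[CH:9]#[N+:7][CH2-:2].FC(F)(F)c1ccc([C:8]#[CH:5])cc1`

Two bonds have to be made, C9-C5 and C2-C8, and the drawing shows none that breaks. The reaction as drawn is `[CH:9]#[N+:7][CH2-:2].FC(F)(F)c1ccc([C:8]#[CH:5])cc1>>FC(F)(F)c1ccc([C:8]2=[CH:5][CH:9]=[N:7][CH2:2]2)cc1`. As drawn, from left to right, this step is a 1,3-dipolar cycloaddition of a nitrile ylide to an alkyne.

In `[CH:9]#[N+:7][CH2-:2]` a chain of three heavy atoms runs from C9 through N7 to C2. C9 carries one hydrogen and is drawn with a triple bond to N7, which bears a formal positive charge. C2 is a methylene end with a formal negative charge, drawn with a single bond to N7. In `FC(F)(F)c1ccc([C:8]#[CH:5])cc1` C5 and C8 are joined by a drawn triple bond; C5 carries one hydrogen, and C8 carries the benzene ring, whose para position holds the trifluoromethyl group. Each end of the chain has its partner atom in the alkyne: C9 goes to C5, and C2 goes to C8. The product `FC(F)(F)c1ccc([C:8]2=[CH:5][CH:9]=[N:7][CH2:2]2)cc1` holds a five-membered ring with one nitrogen atom and no formal charge. Around that ring the drawing runs C8, C5, C9, N7, C2 and back to C8. C5-C8 and C9-N7 are drawn as double bonds there, and the benzene ring with its trifluoromethyl group stands on C8.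

What the structures leave open is the height of the path and the place of its transition state. For the energies, unless something else is named, an energy here is an electronic energy at B3LYP-D3(BJ)/def2-SVP in the gas phase and a barrier is counted from the complex of the two partners. For the bonds, the charges are IAO charges and the bond orders are of Wiberg's kind, in the IAO basis.

The atoms to watch are C9 and C5 in one new bond, C2 and C8 in the other. Once 1% of the stretch of the path in which the bonds change lies behind, the electronic energy at B3LYP-D3(BJ)/def2-SVP in the gas phase has come to 5.0 kcal/mol above the complex of the two partners; C9-C5 measures 2.62 Å (bond order 0.09), C2-C8 measures 2.83 Å (0.05). Where does the transition state lie? 24% of the stretch of the path in which the bonds change lies before the transition state. How high does it stand? The calculation finds a barrier that comes to 8.5 kcal/mol above the complex of the two partners, in electronic energy at B3LYP-D3(BJ)/def2-SVP in the gas phase. For the same structure it also gives a barrier that comes to 10.9 kcal/mol above the complex of the two partners, in electronic energy at ωB97M-V/def2-TZVP//B3LYP-D3(BJ)/def2-SVP in the gas phase. How far have the two forming bonds come at the transition state? The two forming bonds have made 19% of their change in bond order at the transition state, on average: by that measure (under 40% early, over 60% late) it is early; where it lies on the way, in per cent of the stretch, is another measure. Along the path the bonds change in one stage.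

Then C9-C5 and C2-C8 are the bonds to read again. Once 74% of the stretch of the path in which the bonds change lies behind, the electronic energy at B3LYP-D3(BJ)/def2-SVP in the gas phase has come to 39.8 kcal/mol below the complex of the two partners; C9-C5 measures 1.64 Å (bond order 0.96), C2-C8 measures 2.06 Å (0.72). In the calculation, the path goes on beyond the point at 74% of that stretch: the energy there is still 50.0 kcal/mol above the minimum at the product end of the path. The calculation gives a reaction energy of -89.8 kcal/mol between the minima at the two ends of the path, in electronic energy at B3LYP-D3(BJ)/def2-SVP in the gas phase.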